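`C[C:6]1=[CH:4][C@H:5]2[C:1](=O)[O:10][C@@H:3]1[CH:9]=[C:11]2c1ccccn1>>C[c:6]1[cH:4][cH:5][c:11](-c2ccccn2)[cH:9][cH:3]1.O=[C:1]=[O:10]`

`C[C:6]1=[CH:4][C@H:5]2[C:1](=O)[O:10][C@@H:3]1[CH:9]=[C:11]2C(F)(F)F>>C[c:6]1[cH:4][cH:5][c:11](C(F)(F)F)[cH:9][cH:3]1.O=[C:1]=[O:10]`

Each of the two reactions drawn here, read from left to right, is a retro-Diels-Alder loss of carbon dioxide from the bicyclic adduct of a 2-pyrone and an alkyne.

Same in both: the bicyclic skeleton, with bridgehead carbons C5 and C3 joined by three bridges of two atoms each. One bridge is C4 and C6, drawn with a double bond, and C6 carries a methyl group. The second is C11 and C9, also drawn with a double bond. The third is the carbonyl carbon C1 and the ring oxygen O10, with C1 bonded to C5 and O10 bonded to C3. Any two bridges plus the bridgeheads make a six-membered ring.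

In the 2-pyridyl member and the trifluoromethyl member alike, two bonds break, C5-C1 and C3-O10, and no new bond forms between separate atoms. The third bridge leaves as carbon dioxide, with O10-C1 rising to a double bond. The carbons C3, C4, C5, C6, C9 and C11 stay behind as a benzene ring.

The one change is the group on C11: in the 2-pyridyl member, a pyridine ring bound through the carbon next to its nitrogen; in the trifluoromethyl member, a trifluoromethyl group. C11 is neither end of a breaking bond. It is bonded directly to C5, so the group sits next to an atom that loses a bond. In each product, C11 stands opposite C6 in the new ring, so the products are carbon dioxide and a methylbenzene carrying the group opposite the methyl group.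

The numbers compared are barriers at B3LYP-D3(BJ)/def2-SVP in the gas phase; both kinds of energy are computed on one set of geometries, optimised at B3LYP-D3(BJ)/def2-SVP, with the harmonic frequencies from there; at 1.0 kcal/mol or less a gap counts as too close to call; the two barriers have the same kind of zero: the reactant at its lowest located minimum; the free energies are for 298.15 K, each molecule taken as an ideal gas at 1 atm.

The 2-pyridyl member comes to a barrier of 14.9 kcal/mol in electronic energy, the trifluoromethyl member to one of 16.1 kcal/mol; between the two lies a gap of 1.2 kcal/mol, the 2-pyridyl member being the lower.

In free energy one finds a barrier of 13.1 kcal/mol for the 2-pyridyl member and of 13.9 kcal/mol for the trifluoromethyl member; with 0.8 kcal/mol between the two, the barriers are too close to call.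

Between electronic energy and free energy the two barriers move by -1.8 kcal/mol (the 2-pyridyl member) and -2.2 kcal/mol (the trifluoromethyl member); the gap, the trifluoromethyl member's barrier less the 2-pyridyl member's, goes from +1.2 kcal/mol to +0.8 kcal/mol: a move of 0.4 kcal/mol.

For the 329 pairs counted in this class, which 247 reactions make up, the median size of a barrier's move is 1.9 kcal/mol, that of a gap's move 0.2 kcal/mol; 0.4 kcal/mol or less is the move of eight gaps in ten; of the 129 pairs whose gap is called in electronic energy, the order in free energy is the same in 103, the reverse in none and too close to call in 26; this pair is one of those counted.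

When a further pair of the class is taken up, the gap in electronic energy carries over to free energy as it is, within 0.4 kcal/mol in eight cases of ten; a barrier by itself moves by 1.9 kcal/mol in the median, at least twice as far as a gap (0.2 kcal/mol); how true the harmonic treatment is lies outside these numbers.

The gap of this pair moves by 0.4 kcal/mol, which lies within the 0.4 kcal/mol that covers eight cases of ten; the order of the two is called in electronic energy and too close to call in free energy.

How often such an estimate holds was counted on some computed cases of the class; for further cases it may hold less often.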